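In the bicyclic reactant `O=[C:5]1[O:8][C@H:7]2[CH:9]=[CH:2][C@@H:1]1[C@H]([N+](=O)[O-])C2`, a nitro group stands on the unlabelled ring carbon bonded to C1, and an unlabelled methylene group joins that carbon to C7. The only formal charges in the drawing lie in the nitro group, a positive nitrogen and a negative oxygen. C1 and C7 each carry one hydrogen. C1 also bears the carbonyl carbon C5, and C7 bears the oxygen O8, the two atoms of an ester bridge. C2 and C9 share the alkene, with C2 on C1 and C9 on C7. With its labels, the step is drawn as `O=[N+]([O-])[C@@H]1C[C@@H:7]2[CH:9]=[CH:2][C@H:1]1[C:5](=O)[O:8]2>>O=[C:5]=[O:8].O=[N+]([O-])[C@@H]1C[CH:7]=[CH:9][CH:2]=[CH:1]1`. As drawn, from left to right, this step is a retro-Diels-Alder loss of carbon dioxide from the bicyclic adduct of a 2-pyrone and an alkene. C1-C5 and C7-O8 break, and the bridge leaves as carbon dioxide, in which O8-C5 rises to a double bond. C1-C2 and C9-C7 each rise to a double bond, and C2-C9 drops to a single bond. The other product is the cyclohexadiene `O=[N+]([O-])[C@H]1[CH:1]=[CH:2][CH:9]=[CH:7]C1`, whose ring has six carbon atoms. In its diene, C1 and C7 are the end carbons, and C2 and C9 the inner pair. Every structure stays as optimised in the gas phase; a solvent model changes the energy alone; barriers are told in electronic energy, at B3LYP-D3(BJ)/def2-SVP; as its zero a barrier has the reactant at its lowest located minimum. This step's barrier stands at 30.5 kcal/mol in the gas phase and at 29.5 kcal/mol in a conductor-like polarizable continuum model of toluene: the change of medium shifts the barrier by -1.0 kcal/mol. Taking the 400 counted steps of the class together, eight of ten shifts lie from -1.2 kcal/mol to -0.3 kcal/mol, around a median of -0.9 kcal/mol; this step, itself counted, lies within that span. For a further step that belongs to this class, to get the barrier in the conductor-like model of toluene, take 0.9 kcal/mol off the one in the gas phase, the margin being 0.6 kcal/mol, the span's greatest distance from the median; the margin is on the shift alone, not on how true the continuum model is; with 0.6 kcal/mol of margin on 0.9 kcal/mol, eight cases of ten share the sign of the shift, while its size runs from -1.2 kcal/mol to -0.3 kcal/mol. On the present step 30.5 kcal/mol less 0.9 kcal/mol comes out at 29.6 kcal/mol; computed in the conductor-like model of toluene, the barrier is 29.5 kcal/mol, and that leaves 0.1 kcal/mol, inside the margin; had nothing been taken off, 1.0 kcal/mol would lie between the two. B3LYP-D3(BJ)/def2-SVP puts this step's gas-phase barrier too low: on the same geometries ωB97M-V/def2-TZVP gives 37.5 kcal/mol.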